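Take the partner `CC/[CH:3]=[N+:7](\C)[CH2-:1]`. C3 carries an ethyl group and one hydrogen, and it is drawn with a double bond to N7. N7 bears a formal positive charge and a methyl group, and its third neighbour is C1, a methylene end with a formal negative charge. N7 thus stands between C3 and C1 in a chain of three atoms. The second partner, `C[CH:8]=[CH2:4]`, is an alkene: C8 carries a methyl group and one hydrogen, and C4 is its methylene end, joined to C8 by the double bond.

Drawn as a whole, the step reads `CC/[CH:3]=[N+:7](\C)[CH2-:1].C[CH:8]=[CH2:4]>>CC[C@H:3]1[N:7](C)[CH2:1][CH2:4][C@H:8]1C`.

The step drawn here, read from left to right, is a 1,3-dipolar cycloaddition of an azomethine ylide to an alkene.

Two bonds form, C3-C8 and C1-C4. In the same step C3-N7 drops to a single bond and C8-C4 drops to a single bond. The atoms C3, N7, C1, C4 and C8 make up a ring of five atoms in the drawn product, which carries no formal charge. In that ring C3 has N7 and C8 as neighbours, and C1 has N7 and C4. The ethyl group stays on C3 and the methyl group on C8, so these two substituents sit on adjacent ring carbons, and both carbons are drawn with a defined configuration. The transition state on this path is the endo one, and there the reacting atoms form a ring of five atoms.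

Here the level is B3LYP-D3(BJ)/def2-SVP in the gas phase, energies are told in electronic energy and a barrier is measured from the complex of the two partners, save where something else is named. By bond order is meant the Wiberg bond order in the IAO basis, by charge the IAO charge.

Where along the path does the transition state lie? The transition state comes at 24% of the stretch of the path in which the bonds change.

How high does it stand? The calculation gives a barrier of 1.3 kcal/mol at B3LYP-D3(BJ)/def2-SVP in the gas phase, in electronic energy, above the complex of the two partners. Right beside it stands a barrier of 2.5 kcal/mol at ωB97M-V/def2-TZVP//B3LYP-D3(BJ)/def2-SVP in the gas phase, in electronic energy, above the complex of the two partners.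

How far have the two forming bonds come at this point? At the transition state the two forming bonds stand, on average, at 19% of their change in bond order; under 40% counts as early and over 60% as late, so it is early; the per cent of the stretch measures something else, the place on the way. The path has a single stage.

What do the distances between C3 and C8 and between C1 and C4 look like further along the path? 49% of the way along the stretch of the path in which the bonds change, the electronic energy at B3LYP-D3(BJ)/def2-SVP in the gas phase lies 3.9 kcal/mol below the complex of the two partners; C3-C8 measures 2.29 Å (bond order 0.48), C1-C4 measures 2.20 Å (0.54).

Where do C3-C8 and C1-C4 stand further on still? 99% of the way along that stretch, the energy lies at -49.0 kcal/mol; C3-C8 measures 1.78 Å (bond order 0.89), C1-C4 measures 1.62 Å (0.96).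

The point at 99% of that stretch is not the path's end: its energy stands 11.9 kcal/mol above the minimum at the product end of the path. The calculation finds a -60.9 kcal/mol reaction energy at B3LYP-D3(BJ)/def2-SVP in the gas phase, in electronic energy, between the minima at the two ends of the path.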